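`[H]/N=[CH:9]/[C:4](C)=[C:3](/N)[NH:8]C`

The bonds that have to change are N8-C9, C4-C9, N8-C3 and C3-C4, in this reaction: `[H]/N=[CH:9]/[C:4](C)=[C:3](/N)[NH:8]C>>[H]/N=[CH:9]/[NH:8]C.C[C:4]#[C:3]N`. A class here gathers steps in which the same bonds change; in this step a carbon-nitrogen bond forms, a carbon-carbon bond breaks, a carbon-nitrogen bond breaks and a carbon-carbon double bond becomes a triple bond; its fellow members are steps that start from one molecule, from a public data set, recomputed here. The sorting looks at the changing bonds and at which of them share an atom, at nothing beyond in the molecule; the members hold up to 10 non-hydrogen atoms.

The starting material is one open-chain molecule built on the C3-C4 double bond. C4 carries a methyl group and C9, and C9 is the carbon of an imine: it has one hydrogen and a double bond to a nitrogen that has a hydrogen of its own. C3 carries two nitrogens, a plain amino group and N8, which has one hydrogen and a methyl group. N8 and C9 stand on neighbouring carbons and share no bond as drawn. In this step N8-C9 forms, and C4-C9 and N8-C3 break. C3-C4 rises to a triple bond. At the saddle point the reacting atoms N8, C3, C4 and C9 form a ring of four atoms. One molecule gives two. The products are an amidine, in which C9 now bears N8, and an alkyne, in which C3 bears the amino group alone and C4 the methyl group alone.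

One level throughout, B3LYP-D3(BJ)/def2-SVP, geometries and harmonic frequencies included; 298.15 K, an ideal gas at 1 atm; in this class one molecule passes through the saddle point; each barrier is taken from the minimum at the reactant end of the path. A Gibbs free energy of activation adds to the electronic barrier the changes in zero-point energy, thermal enthalpy and, times minus the temperature, entropy. This step's barrier: 98.6 kcal/mol in electronic energy, 95.5 kcal/mol in free energy; the correction is -3.1 kcal/mol. By itself the entropy term is -0.6 kcal/mol: on one molecule's way to the saddle point, translation and nearly all rotation stay as they were. 50 steps of the class are counted: their median correction is -2.6 kcal/mol, and four of five run from -4.0 kcal/mol to -1.3 kcal/mol; this step's correction lies inside that range. A margin of 1.4 kcal/mol around the electronic barrier less 2.6 kcal/mol took in at least four in five of these steps: keep it for a further step. Here: 98.6 kcal/mol less 2.6 kcal/mol leaves 96.0 kcal/mol, against 95.5 kcal/mol computed: 0.5 kcal/mol apart, inside the margin.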